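The question is how high the barrier of the step `CC(C)(C)[N:4]=[N+:2]=[N-:1].CO[C:6](C)=[CH2:7]>>CO[C@@:6]1(C)[N:4](C(C)(C)C)[N:2]=[N:1][CH2:7]1` stands, how long its two forming bonds are at the transition state, and where that transition state lies along the path.

The forecaster reasoned from the structures that the methoxy group on C6 would push density onto C7 and make C7 the nucleophilic end of the double bond. As drawn, from left to right, this step is a 1,3-dipolar cycloaddition of an azide to an alkene. Partner A is `CC(C)(C)[N:4]=[N+:2]=[N-:1]`, which bears N1, N2 and N4, and partner B is `[CH2:7]=[C:6](C)OC`, which bears C6 and C7. Two bonds form, N4-C6 and N1-C7, while the C6-C7 double bond drops to a single bond and the N4-N2 double bond drops to a single bond. The product is a five-membered ring of N4, N2, N1, C7 and C6, with the tert-butyl group on N4 and the methyl and methoxy groups on C6.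

The forecaster thought that N1 would be the electrophilic end of the azide. It expected the main orbital interaction to run from the filled alkene orbital, largest at C7, into the empty azide orbital, largest at N1. That pairing should bring the N1-C7 bond along ahead of the N4-C6 bond. The forecaster expected the N4-C6 contact to cost more, because a tert-butyl group on nitrogen would have to approach a carbon bearing both methyl and methoxy. It expected no fast step, because the azide would have to bend and the alkene would have to pyramidalize. The electronic match between the two should also be limited, in the forecaster's view. It reasoned that both forming bonds would still be long at the saddle point, with N4-C6 the longer of them. It guessed a figure for the barrier above the complex of the two partners and a distance for each forming bond. It concluded that the transition state would sit midway along the path.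

The saddle point has a single imaginary frequency of 375i cm-1. The optimised structure has N1-C7 measuring 2.01 Å at the transition state. The forecast of 2.20 Å for N1-C7 was 0.19 Å too long. The other forming bond appears with N4-C6 measuring 2.28 Å. The forecast of 2.45 Å for N4-C6 was 0.17 Å too long. The finished ring has N1-C7 measuring 1.47 Å at the product end of the path and N4-C6 measuring 1.48 Å.

To follow the bonds themselves, note that by bond order is meant the Wiberg bond order in the IAO basis, by charge the IAO charge, at B3LYP-D3(BJ)/def2-SVP. The saddle point carries an N1-C7 bond order of 0.46 at the transition state and an N4-C6 bond order of 0.25. Within the two partners it has a C6-C7 bond order of 1.41, an N4-N2 bond order of 1.43 and an N2-N1 bond order of 1.97. N1-C7 has covered 46% of the way to its product bond order, while N4-C6 has covered 26% of the way to its product bond order. The two forming bonds have made 36% of their change in bond order on average. The blind forecast that the transition state would be central does not hold: the saddle point is early. Along the path the bonds change in one stage. Of the stretching of the two forming bonds in the imaginary mode, N1-C7 makes up 74%.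

The energies remain. Energies are given in electronic energy at ωB97M-V/def2-TZVP//B3LYP-D3(BJ)/def2-SVP in the gas phase and a barrier is counted from the complex of the two partners, unless something else is named. Bending each partner into its saddle-point shape has a price: the electronic distortion energy of partner A at B3LYP-D3(BJ)/def2-SVP in the gas phase, 25.8 kcal/mol, is larger than that of partner B, 10.3 kcal/mol. Against that price stands an electronic interaction energy of -21.0 kcal/mol between the two distorted partners at the transition state at B3LYP-D3(BJ)/def2-SVP in the gas phase. The 25.8 kcal/mol of electronic energy to distort partner A, the 10.3 kcal/mol of electronic energy to distort partner B and the electronic interaction energy of -21.0 kcal/mol between them add up to the barrier of 15.1 kcal/mol in electronic energy above the separated molecules at B3LYP-D3(BJ)/def2-SVP in the gas phase. The step as a whole has a reaction energy of -21.5 kcal/mol between the minima at the two ends of the path, in electronic energy at ωB97M-V/def2-TZVP//B3LYP-D3(BJ)/def2-SVP in the gas phase. The height asked about in the question is a 26.1 kcal/mol barrier above the complex of the two partners, in electronic energy at ωB97M-V/def2-TZVP//B3LYP-D3(BJ)/def2-SVP in the gas phase. The blind forecast of 20.0 kcal/mol for the barrier in electronic energy above the complex of the two partners at ωB97M-V/def2-TZVP//B3LYP-D3(BJ)/def2-SVP in the gas phase was 6.1 kcal/mol too low.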